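Both paths start from the same two molecules, `C=C[N:5]=[N+:1]=[N-:3]` and `C/[CH:2]=[CH:9]\OC(F)(F)F`. Reading the azide: the vinyl group stands on N5, N1 is the central nitrogen with the formal plus charge, and N3 is the terminal nitrogen with the formal minus charge. Reading the partner: C2 carries the methyl group, C9 carries the trifluoromethoxy group through its oxygen, and C2 and C9 share the double bond. Both paths form two new bonds, one from N5 and one from N3, each to a carbon of that double bond. Both end in a five-membered ring holding N5, N1, N3, C2 and C9. The vinyl group stays on N5 throughout, and the methyl and trifluoromethoxy groups stay on their carbons.

All that differs is which carbon goes to which nitrogen. One way: `C=C[N:5]=[N+:1]=[N-:3].C/[CH:2]=[CH:9]\OC(F)(F)F>>C=C[N:5]1[N:1]=[N:3][C@@H:2](C)[C@H:9]1OC(F)(F)F`. Here N5-C9 forms and N3-C2 forms, which puts the trifluoromethoxy-bearing carbon at the substituted nitrogen. The other way: `C=C[N:5]=[N+:1]=[N-:3].C/[CH:2]=[CH:9]\OC(F)(F)F>>C=C[N:5]1[N:1]=[N:3][C@@H:9](OC(F)(F)F)[C@H:2]1C`. Here N5-C2 forms and N3-C9 forms, with the trifluoromethoxy-bearing carbon at the terminal nitrogen. The atoms of the ring are the same in both; their order around it is the thing to keep apart.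

A convention for the rest of these notes: by bond order is meant the Wiberg bond order in the IAO basis, by charge the IAO charge, at B3LYP-D3(BJ)/def2-SVP. Reading the products again, the bond between C2 and C9 drops to a single bond and N5-N1 drops to a single bond, on either path.

The open questions. How long are the forming bonds at each transition state? How high is each barrier? Which pairing has the lower one, and what else differs between the two transition states?

Take the pairing of N5 with C9 and N3 with C2. The reacting atoms form a ring of five atoms at its transition state, and in the optimised structure N5-C9 at the transition state of the trifluoromethoxy-bearing carbon at substituted nitrogen path, 2.19 Å, is longer than N3-C2, 2.07 Å. Now the pairing of N5 with C2 and N3 with C9. Here too the reacting atoms form a ring of five atoms, and N5-C2 at the transition state of the trifluoromethoxy-bearing carbon at terminal nitrogen path, 2.16 Å, is longer than N3-C9, 2.12 Å. How far along the path do these structures stand? The transition state is early in both paths.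

Now the energies: energies are given in electronic energy at ωB97M-V/def2-TZVP//B3LYP-D3(BJ)/def2-SVP in the gas phase and a barrier is counted from the separated molecules, unless something else is named. How high are the two barriers? In the calculation, from the trifluoromethoxy-bearing carbon at substituted nitrogen path to the trifluoromethoxy-bearing carbon at terminal nitrogen path the barrier in electronic energy above the separated molecules at ωB97M-V/def2-TZVP//B3LYP-D3(BJ)/def2-SVP in the gas phase goes up by 1.4 kcal/mol, from 21.6 kcal/mol to 23.0 kcal/mol. On the fork itself, the trifluoromethoxy-bearing carbon at substituted nitrogen path is favoured over the trifluoromethoxy-bearing carbon at terminal nitrogen path, of the paths computed.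

Where do the two transition states differ? Start with the two nitrogens that take the new bonds. The two paths are about the same in the charge on N5 and the charge on N3, all at the transition state. Next, the two carbons. One transition state shows 0.07 e on C9 at the transition state of the trifluoromethoxy-bearing carbon at substituted nitrogen path and -0.14 e on C2. The other shows 0.02 e on C9 at the transition state of the trifluoromethoxy-bearing carbon at terminal nitrogen path and -0.10 e on C2.

Now the products. The reaction energy in electronic energy between the separate, relaxed molecules of the two sides at ωB97M-V/def2-TZVP//B3LYP-D3(BJ)/def2-SVP in the gas phase on the trifluoromethoxy-bearing carbon at substituted nitrogen path, -35.0 kcal/mol, is lower than that on the trifluoromethoxy-bearing carbon at terminal nitrogen path, -31.4 kcal/mol. How much does the gap hang on the method? The barrier in electronic energy above the separated molecules at B3LYP-D3(BJ)/def2-SVP in the gas phase on the trifluoromethoxy-bearing carbon at substituted nitrogen path, 14.6 kcal/mol, is lower than that on the trifluoromethoxy-bearing carbon at terminal nitrogen path, 16.5 kcal/mol.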